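What barrier does the step `CC(=O)O/[CH:1]=[CH:3]\[CH:5]=[CH2:2].FC[CH:9]=[O:4]>>CC(=O)O[C@@H:1]1[CH:3]=[CH:5][CH2:2][O:4][C@H:9]1CF` have at each level of theory, and how far does each value lie from the value at the level of the geometry?

Two new bonds are needed: C1-C9 forms, and C2-O4 forms. As drawn, the step breaks no bond outright. Instead, C1-C3 drops to a single bond, C5-C2 drops to a single bond, C9-O4 drops to a single bond, and C3-C5 rises to a double bond. The diene `[CH2:2]=[CH:5]/[CH:3]=[CH:1]\OC(C)=O` supplies C1, C3, C5 and C2, and the aldehyde `[O:4]=[CH:9]CF` supplies C9 and O4. The product `CC(=O)O[C@@H:1]1[CH:3]=[CH:5][CH2:2][O:4][C@H:9]1CF` holds a ring of six atoms: C1, C3, C5, C2, O4 and C9. The acetoxy group stays on C1, and the fluoromethyl group stays on C9. The step drawn here, read from left to right, is a hetero-Diels-Alder reaction of a diene with a heterodienophile.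

At the saddle point the reacting atoms form a ring of six atoms, and the shape is endo. This saddle point and the minima on both sides were optimised at B3LYP-D3(BJ)/def2-SVP in the gas phase, and every other level is a single-point energy on those optimised structures. Three questions are open. How high is the barrier at the level of the geometry? What do the other levels give for this saddle point? How far does each of them stand from the level of the geometry?

The level is B3LYP-D3(BJ)/def2-SVP in the gas phase, the energies are given in electronic energy and a barrier is counted from the separated molecules, unless something else is named. For the level of the geometry, the calculation finds a 20.0 kcal/mol barrier at B3LYP-D3(BJ)/def2-SVP in the gas phase, in electronic energy, above the separated molecules. The first of the single-point levels yields a 29.1 kcal/mol barrier at B3LYP/def2-SVP//B3LYP-D3(BJ)/def2-SVP in the gas phase, in electronic energy, above the separated molecules. The second brings a 21.1 kcal/mol barrier at M06-2X/6-31G(d)//B3LYP-D3(BJ)/def2-SVP in the gas phase, in electronic energy, above the separated molecules. The third comes to a 26.0 kcal/mol barrier at ωB97M-V/def2-TZVP//B3LYP-D3(BJ)/def2-SVP in the gas phase, in electronic energy, above the separated molecules.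

Now the energy between the two ends of the step. For the level of the geometry, the computed value is a -28.2 kcal/mol reaction energy at B3LYP-D3(BJ)/def2-SVP in the gas phase, in electronic energy, between the separate, relaxed molecules of the two sides. In the same order of levels, next comes a -21.0 kcal/mol reaction energy at B3LYP/def2-SVP//B3LYP-D3(BJ)/def2-SVP in the gas phase, in electronic energy, between the separate, relaxed molecules of the two sides. Then stands a -35.3 kcal/mol reaction energy at M06-2X/6-31G(d)//B3LYP-D3(BJ)/def2-SVP in the gas phase, in electronic energy, between the separate, relaxed molecules of the two sides. The list closes with a -28.7 kcal/mol reaction energy at ωB97M-V/def2-TZVP//B3LYP-D3(BJ)/def2-SVP in the gas phase, in electronic energy, between the separate, relaxed molecules of the two sides.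

That leaves the distance of each barrier from the level of the geometry, taken in the same order. From B3LYP-D3(BJ)/def2-SVP to B3LYP/def2-SVP//B3LYP-D3(BJ)/def2-SVP the barrier, counted from the separated molecules, rises by 9.1 kcal/mol; both barriers are in electronic energy in the gas phase. For the second level, from B3LYP-D3(BJ)/def2-SVP to M06-2X/6-31G(d)//B3LYP-D3(BJ)/def2-SVP the barrier, counted from the separated molecules, rises by 1.1 kcal/mol; both barriers are in electronic energy in the gas phase. For the third, from B3LYP-D3(BJ)/def2-SVP to ωB97M-V/def2-TZVP//B3LYP-D3(BJ)/def2-SVP the barrier, counted from the separated molecules, rises by 6.0 kcal/mol; both barriers are in electronic energy in the gas phase.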